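The bond to be made and the bond to be broken are named by the labels of `N#CC[S@@:9](=O)[O:2][CH2:7][C:6](Cl)=[CH2:4]>>N#CC[S:9](=O)([CH2:4][C:6](Cl)=[CH2:7])=[O:2]`: C4-S9 forms and C7-O2 breaks. As drawn, from left to right, this step is a [2,3] rearrangement of an allyl sulfinate to an allyl sulfone. Reading the drawing outward from sulfur, S9 carries a terminal oxygen, a methylene group bearing the cyano group, and O2. O2 is joined to the methylene carbon C7, C7 to C6, which bears the chlorine, and C6 is double-bonded to the methylene end C4. The bonds between these atoms are redrawn as well: C4-C6 drops to a single bond, while C6-C7 and O2-S9 each rise to a double bond. Both bonds named at the outset therefore involve the ends of the three-carbon unit, and the new bond goes to the carbon at the opposite end from the one that leaves oxygen.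

Several questions remain open. Do the two bonds change in step, or does one run ahead of the other? Where between reactant and product does the saddle point lie? What happens to the charge at the two ends of the breaking bond? And how high is the climb? Throughout, the charges are IAO charges and the bond orders are of Wiberg's kind, in the IAO basis, at B3LYP-D3(BJ)/def2-SVP.

At the transition state S9, O2, C7, C6 and C4 form a ring of five atoms. The calculation locates this saddle point with a single imaginary frequency of 322i cm-1 and C4-S9 at 2.58 Å and C7-O2 at 2.10 Å at the transition state. The reference distances are a C7-O2 distance of 1.43 Å at the reactant end of the path and a C4-S9 distance of 1.84 Å at the product end of the path. Which bond has moved further? Along the path C4-S9 lags behind C7-O2. In terms of bond order, C4-S9 stands at 27% of its change in bond order at the transition state, and C7-O2 stands at 65% of its change in bond order. The imaginary mode tells the same part of the story in its own terms: of the stretching of the two forming and breaking bonds in the imaginary mode, C7-O2 makes up 82%. Along the path the bonds change in one stage. As for its position, on average the two forming and breaking bonds stand at 46% of their change in bond order at the transition state, and the transition state is central.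

What of the carbon chain between the two reacting ends? The saddle point has C6-C7 with a bond order of 1.41 at the transition state and C4-C6 with a bond order of 1.47. Turning to the charges on the breaking bond, the oxygen end carries -0.57 e on O2 at the reactant end of the path and -0.75 e on O2 at the transition state. The carbon end has -0.05 e on C7 at the reactant end of the path and -0.11 e on C7 at the transition state.

That leaves the energy of the step. Unless something else is named, barriers are counted from the reactant at its lowest located minimum and given in electronic energy, in the gas phase, at ωB97M-V/def2-TZVP//B3LYP-D3(BJ)/def2-SVP. The calculation gives a barrier that comes to 38.3 kcal/mol in electronic energy above the reactant at its lowest located minimum at ωB97M-V/def2-TZVP//B3LYP-D3(BJ)/def2-SVP in the gas phase. The end point of the step stands at a reaction energy of -8.5 kcal/mol in electronic energy between the reactant and the product, each at its lowest located minimum at ωB97M-V/def2-TZVP//B3LYP-D3(BJ)/def2-SVP in the gas phase.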